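`C[C:1](=[NH2+])[N:9]([NH-:4])[C:2](=O)O>>C/[C:1](N)=[N:9]\[NH:4][C:2](=O)O` shows a carboxylic acid group changing its nitrogen. The starting molecule is an amidinium whose inner nitrogen carries both the acid group and an anionic outer nitrogen; the product is a neutral amidine joined through a nitrogen-nitrogen link to a carbamic acid. N4-C2 forms and C2-N9 breaks.

Reactant end of the path, transition state, product end: in that order, the Wiberg orders (IAO basis, at B3LYP-D3(BJ)/def2-SVP) of the bonds that change: N4-C2 0.05, 0.53, 1.16; C2-N9 1.02, 0.83, 0.03; C1-N9 1.28, 1.40, 1.68.

The acid carbon C2 is the atom common to the new bond and the lost one, and of the bonds that form or break, N4-C2, which forms, has come furthest at the transition state, 43% of its change in bond order, and C2-N9, which breaks, least, 19%.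

A synchronicity of 1 would mean that the bonds that form or break (N4-C2 and C2-N9) have all gone through the same share of their change in bond order at the transition state; it is 0.60, and the bonds that only change their order are not counted in it.

In e, and once more in the order reactant end of the path, transition state, product end, the labelled atoms bear these IAO charges, at B3LYP-D3(BJ)/def2-SVP: N4 -0.66, -0.49, -0.25; C2 0.57, 0.57, 0.56; N9 0.02, -0.11, -0.31; C1 0.23, 0.33, 0.28.

N9 is the inner nitrogen, drawn between the amidinium carbon, the outer nitrogen and the acid group, and among the labelled atoms N9 has become more negative by 0.13 e on the way to the transition state, more than any other.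

N4 is the outer nitrogen, drawn with one hydrogen and a formal negative charge in the starting molecule and as a neutral carbamate nitrogen in the product; the largest shift toward positive charge among the labelled atoms on the way to the transition state is N4's: 0.17 e.

Reactant end of the path, transition state, product end: in that order, the sum of the Wiberg orders of the changing bonds that end at one atom: N9 (C2-N9 and C1-N9): 2.30, 2.23, 1.71, the transition state's neither the lowest nor the highest of the three by as much as 0.10.

For the move of the acid group from the inner nitrogen to its neighbour, the calculation gives a 13.2 kcal/mol barrier in electronic energy above the minimum at the reactant end of the path at ωB97M-V/def2-TZVP//B3LYP-D3(BJ)/def2-SVP in the gas phase.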